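Let us start from what is drawn. The reactant `C[N+:4](C)([O-:6])[C@H:7]1CC[CH2:2]1` is a four-membered carbon ring. C7 carries the nitrogen N4, which bears two methyl groups, a formal positive charge, and the negatively charged oxygen O6. Next to C7 in the ring sits C2, with the hydrogen H2 on it. On the product side we have `C[N:4](C)[OH:6]` and `C1C[CH:2]=[CH:7]1`. So H2-O6 forms, H2-C2 breaks, C7-N4 breaks, and C2-C7 rises to a double bond.

How high is the climb? The forecaster reasoned that the small ring would keep H2 on the same side as the nitrogen, so that the arrangement needed for the transfer should come ready-made. It expected this to bring the barrier somewhat below that of an open chain. The forecaster thought that the double bond growing inside the four-membered ring would cost energy and should cancel part of that gain. For the reaction energy, the forecaster argued that the new oxygen-hydrogen bond and the pi bond should outweigh what is given up, and that the cost of the ring alkene would leave the reaction only slightly exothermic.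

Now we need a convention: unless something else is named, an energy here is an electronic energy at ωB97M-V/def2-TZVP on geometries from B3LYP-D3(BJ)/def2-SVP in the gas phase, and a barrier is counted from the reactant at its lowest located minimum. For this saddle point the calculation gives a barrier in electronic energy above the reactant at its lowest located minimum at ωB97M-V/def2-TZVP//B3LYP-D3(BJ)/def2-SVP in the gas phase that comes to 34.6 kcal/mol. On the height, the blind forecast of 27.0 kcal/mol for the barrier in electronic energy above the reactant at its lowest located minimum at ωB97M-V/def2-TZVP//B3LYP-D3(BJ)/def2-SVP in the gas phase lies 7.6 kcal/mol under the calculated value. The other starting point we can write on the board is the end of the path itself, and from there we get a barrier in electronic energy above the minimum at the reactant end of the path at ωB97M-V/def2-TZVP//B3LYP-D3(BJ)/def2-SVP in the gas phase that comes to 34.6 kcal/mol.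

Next we walk through the kinds of energy. Going from electronic energy to electronic energy with zero-point energy at B3LYP-D3(BJ)/def2-SVP in the gas phase lowers the barrier, counted from the reactant at its lowest located minimum, by 4.6 kcal/mol. With thermal terms, going from electronic energy to enthalpy at B3LYP-D3(BJ)/def2-SVP in the gas phase lowers the barrier, counted from the reactant at its lowest located minimum, by 4.4 kcal/mol. One step on, we arrive at a barrier in free energy (harmonic, 1 atm) above the reactant at its lowest located minimum at ωB97M-V/def2-TZVP//B3LYP-D3(BJ)/def2-SVP in the gas phase that comes to 29.6 kcal/mol. In the treatment of low modes after Grimme, each vibration's entropy lies between that of a harmonic oscillator and that of a free rotor, closer to the rotor the softer the vibration, while zero-point energy and enthalpy stay harmonic. Treated that way, the same saddle point has a barrier in free energy (low modes after Grimme, 1 atm) above the reactant at its lowest located minimum at ωB97M-V/def2-TZVP//B3LYP-D3(BJ)/def2-SVP in the gas phase that comes to 29.7 kcal/mol. With the other standard state we write down a barrier in free energy (low modes after Grimme, 1 M) above the reactant at its lowest located minimum at ωB97M-V/def2-TZVP//B3LYP-D3(BJ)/def2-SVP in the gas phase that comes to 29.7 kcal/mol.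

What remains is the balance between the two sides, for which the computed structures yield a reaction energy in electronic energy between the separate, relaxed molecules of the two sides at ωB97M-V/def2-TZVP//B3LYP-D3(BJ)/def2-SVP in the gas phase that comes to 15.4 kcal/mol. The blind forecast of -4.0 kcal/mol for the reaction energy in electronic energy between the separate, relaxed molecules of the two sides at ωB97M-V/def2-TZVP//B3LYP-D3(BJ)/def2-SVP in the gas phase lies 19.4 kcal/mol under the calculated value.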